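`COc1ccc([CH:1]=[N+:2]=[N-:9])cc1.Br[C:4]#[CH:5]`

Two bonds have to be made, C1-C4 and N9-C5, and you find them in this reaction: `COc1ccc([CH:1]=[N+:2]=[N-:9])cc1.Br[C:4]#[CH:5]>>COc1ccc([C@@H:1]2[N:2]=[N:9][CH:5]=[C:4]2Br)cc1`. The step drawn here, read from left to right, is a 1,3-dipolar cycloaddition of a diazo compound to an alkyne. And which bonds are broken? None outright: C1-N2 drops to a single bond, and C4-C5 drops to a double bond. Both sides of the arrow show a double bond between N2 and N9.

What are you starting from? One molecule is a benzene ring with a methoxy group on one carbon and, on the carbon opposite, a chain of three atoms: C1, N2 and N9. C1 carries one hydrogen and has a double bond to N2, and N2 has a double bond to N9. As drawn, N2 bears a formal plus charge and N9 a formal minus charge. The other molecule is bromoethyne, two carbons joined by a triple bond, with the bromine on C4 and a hydrogen on C5.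

Which end meets which? C1 joins C4, the carbon with the bromine, and N9 joins C5, the carbon with the hydrogen. At the saddle point the reacting atoms C1, N2, N9, C5 and C4 form a ring of five atoms.

What is new in the product? It has a ring of five atoms, closed by the two new bonds, and it carries no formal charges. C1 now bears its hydrogen, the benzene ring, N2 and C4, and it is drawn as a stereocentre. C4 bears the bromine and C5 its hydrogen, with N9 as the new neighbour of C5.

On geometries from B3LYP-D3(BJ)/def2-SVP throughout: electronic energies in the gas phase, with barriers from the separated molecules. From B3LYP-D3(BJ)/def2-SVP to B3LYP-D3(BJ)/def2-TZVP this step's barrier goes from 10.1 kcal/mol to 12.0 kcal/mol: by +1.9 kcal/mol. Its class, 226 steps computed alike, has a median of +2.8 kcal/mol for that change, with eight of ten from +1.8 kcal/mol to +4.6 kcal/mol: this step lies inside that span. For a next step of this class computed alike: add the class's median to the barrier at B3LYP-D3(BJ)/def2-SVP and allow for 1.8 kcal/mol: so near the sum came to the barrier at B3LYP-D3(BJ)/def2-TZVP in eight of ten or more of these steps. On this step itself 10.1 kcal/mol with the median added gives 12.9 kcal/mol, 0.9 kcal/mol from the 12.0 kcal/mol at B3LYP-D3(BJ)/def2-TZVP: within that allowance.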